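Notes to self on the formyl swap between ethene and the vinyl formamide. Start with what the drawings show. The partners are `C=[CH2:9]` and `C=C[NH:5][CH:6]=O`. C9 is one of the two alkene carbons of ethene, and H9 is a hydrogen on it. In the other molecule N5 carries three things: a vinyl group, a hydrogen of its own, and the formyl carbon C6. C6 has its double-bonded oxygen and one hydrogen. The products are `C=[CH:9][CH:6]=O` and `C=C[NH2:5]`, so the formyl group ends up on the alkene carbon and the nitrogen ends up with a second hydrogen.

Bookkeeping of bonds: C6-C9 forms and N5-H9 forms, while H9-C9 breaks and N5-C6 breaks. The reacting atoms C9, H9, N5 and C6 make up a ring of four atoms at the transition state. No catalyst is drawn and no formal charges appear on either side.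

Now what one would expect from the structures alone. The forecaster reasoned that an uncatalysed four-centre exchange should carry a very large barrier. It reasoned that both breaking bonds should resist, the vinylic bond to hydrogen being strong and the amide bond being strengthened by the nitrogen lone pair. The forecaster judged that the energy balance should be close to even or somewhat unfavourable, so it expected a transition state in the middle of the path. On sequence, the forecaster pictured the alkene bonding to the formyl carbon with the nitrogen still attached. It expected the new carbon-carbon bond to change before the amide bond gives way, with the hydrogen shift coming afterwards. The forecaster concluded that the path over its single saddle would run in two stages.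

Conventions before any number: what follows is electronic energy at B3LYP-D3(BJ)/def2-SVP in the gas phase wherever nothing else is named, with each barrier counted from the complex of the two partners. Also, by bond order is meant the Wiberg bond order in the IAO basis, by charge the IAO charge.

Walking the path from the reactant end, the thing to look at is how close C9 has come to C6 and where H9 sits between its two neighbours: at 24% of the stretch of the path in which the bonds change the electronic energy at B3LYP-D3(BJ)/def2-SVP in the gas phase is 49.4 kcal/mol above the complex of the two partners, with C6-C9 at 2.14 Å (bond order 0.14), N5-H9 at 1.70 Å (0.06), H9-C9 at 1.07 Å (0.80), N5-C6 at 1.55 Å (0.88).

Next question: where is the top? The transition state comes at 45% of the stretch of the path in which the bonds change. For the height, the saddle point stands for a barrier in electronic energy above the complex of the two partners at B3LYP-D3(BJ)/def2-SVP in the gas phase that comes to 74.4 kcal/mol. A single-point check on the same geometry yields a barrier in electronic energy above the complex of the two partners at ωB97M-V/def2-TZVP//B3LYP-D3(BJ)/def2-SVP in the gas phase that comes to 77.7 kcal/mol. Regarding the height, the blind forecast of 62.0 kcal/mol for the barrier in electronic energy above the complex of the two partners at B3LYP-D3(BJ)/def2-SVP in the gas phase lies 12.4 kcal/mol under the calculated value. As for the location of the saddle, the blind forecast that the transition state would be central holds: judged by how far the bond changes have come, the transition state is central.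

How do the two bonds at C6 compare there? In the calculation, at the transition state, C6-C9 and N5-C6 are about equally far along. The blind forecast that C6-C9 would change before N5-C6 along the path stays open: the calculation does not settle it. Concerning the overall shape of the path: the forecast that the path would run in two stages does not hold: the path runs in one stage.

Finally the product end, where the things to look at are the distances from C6 to its old and its new neighbour and from H9 to N5: at 100% of the stretch of the path in which the bonds change the electronic energy at B3LYP-D3(BJ)/def2-SVP in the gas phase is 22.6 kcal/mol above the complex of the two partners, with C6-C9 at 1.51 Å (bond order 0.99), N5-H9 at 1.02 Å (0.89), H9-C9 at 2.41 Å (0.01), N5-C6 at 2.13 Å (0.19).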